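I read the drawing before anything else. The reactant is `C[C:7](=[C:2]=O)[CH:1](O)[C:4](N)(O)O`. C4 bears an amino group and two hydroxyl groups. C4 is bonded to C1. C1 bears a hydroxyl group and a hydrogen. C1 is bonded to C7, which bears a methyl group. C7 is double-bonded to C2, and C2 is double-bonded to an oxygen. That is a ketene unit with C2 as its middle carbon.

Now the product, `C/[C:7]([C:2](=O)[C:4](N)(O)O)=[CH:1]/O`. C4 sits on C2 there, with its amino group and both hydroxyl groups intact. C2 is a ketone carbon. C1 keeps its hydroxyl group.

I list the changes. C4-C1 breaks. C4-C2 forms. C2-C7 drops to a single bond. C7-C1 rises to a double bond. The reacting atoms are C4, C1, C7 and C2, so the transition state holds a ring of four atoms. One molecule on each side.

What would one expect from the structures alone? The forecaster reasoned that a carbon with an amino group and two hydroxyl groups should bear positive charge well. It reasoned that the old bond could therefore stretch a good deal while the new bond would still be weak. The forecaster pictured the electron pair as left on the three-carbon fragment, which it thought a reasonable place for negative charge. So the breaking bond was expected to be the further along of the two. The forecaster argued that a four-centre shift of a carbon group with charge separation should be costly, and it thought that a product of greater stability would help.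

Now the saddle point itself. I ask for the two distances. The calculation gives this geometry: C4-C1 at the transition state, 2.45 Å, is longer than C4-C2, 2.21 Å. On the breaking bond: the blind forecast of 2.15 Å for C4-C1 at the transition state was 0.30 Å too short. On the forming bond: the forecast of 2.25 Å for C4-C2 was 0.04 Å too long, which counts as a hit.

Distances alone do not tell me how far each bond has changed. I need bond orders, and a convention for them: bond orders are Wiberg bond orders in the IAO basis and charges are IAO charges, at B3LYP-D3(BJ)/def2-SVP on the data set's geometries. The calculation gives a bond order of 0.20 for C4-C1 at the transition state and a bond order of 0.36 for C4-C2. As shares of the whole change: C4-C1 stands at 79% of its change in bond order, and C4-C2 stands at 42% of its change in bond order. On the two changing bonds: the blind forecast that C4-C1 would be further along than C4-C2 at the transition state holds: C4-C1 is further along than C4-C2 at the transition state. The carbon frame comes next, where the calculation gives a bond order of 1.46 for C2-C7 at the transition state and a bond order of 1.17 for C7-C1. On the two bonds averaged: on average the two forming and breaking bonds stand at 60% of their change in bond order. On where the saddle point stands between the two sides: the transition state is late.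

Which carbon carries the positive charge? The calculation gives 0.31 e on C4 at the transition state and 0.35 e on C2.

Now the energies, with their convention: what follows is electronic energy at B3LYP-D3/TZVP in the gas phase wherever nothing else is named, with each barrier counted from the reactant as the data set optimised it on its own. The RGD1 data set reports no path followed from this saddle point at a DFT level; it assigned the saddle point to this reaction with a trained classifier; the energies, at B3LYP-D3/TZVP, are the set's own, and the bond orders and charges are ours, at B3LYP-D3(BJ)/def2-SVP on the set's geometries. The data set lists this step in the opposite direction: the side told here as the reactant is the one that it lists as the product, and the barrier told here is counted from the data set's own energies of the saddle point and of that side.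

How high is the climb? The calculation gives a barrier in electronic energy at B3LYP-D3/TZVP in the gas phase (above the reactant as the data set optimised it on its own) that comes to 72.9 kcal/mol. On the barrier: the blind forecast of 36.0 kcal/mol for the barrier in electronic energy at B3LYP-D3/TZVP in the gas phase (above the reactant as the data set optimised it on its own) was 36.9 kcal/mol too low.

How do the two sides compare? The calculation gives a reaction energy of -1.0 kcal/mol in electronic energy at B3LYP-D3/TZVP in the gas phase (between the molecules of the two sides, each as the data set optimised it on its own). For the way back, the calculation gives a reverse barrier of 73.9 kcal/mol in electronic energy at B3LYP-D3/TZVP in the gas phase (above the product as the data set optimised it on its own).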